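`C1COC([C:4]2=[CH:3][CH:6]=[CH:8][C@H:5]2[SiH3:7])O1`

Start with the reactant as a chemist draws it: a ring of five carbons with two groups on neighbouring atoms. C5 is the one saturated ring carbon. It carries a hydrogen and the silyl group, held by Si7-C5. Its neighbour C4 carries the substituent, a second five-membered ring with two oxygens, attached through the carbon that sits between those oxygens. Going on round the ring from C4 we meet C3, C6 and C8, each with one hydrogen, and C8 is bonded back to C5. The double bonds are C4-C3 and C6-C8, linked through the single bond C3-C6.

The reaction as drawn is `C1COC([C:4]2=[CH:3][CH:6]=[CH:8][C@H:5]2[SiH3:7])O1>>C1COC([C@@:4]2([SiH3:7])[CH:5]=[CH:8][CH:6]=[CH:3]2)O1`. As drawn, from left to right, this step is a [1,5]-sigmatropic shift of a silyl group around a cyclopentadiene ring.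

Now read the two sides against each other. Both have the same kind of ring: five carbons, two double bonds, one single bond linking them. What differs is the saturated position. On the right C4 holds both the silyl group and the oxygen-bearing ring, while C5 keeps its hydrogen and has lost the silicon. So Si7-C4 forms and Si7-C5 breaks. In the ring, C5-C8 and C3-C6 each rise to a double bond, while C4-C3 and C6-C8 each drop to a single bond. The oxygen-bearing ring is drawn the same on both sides, and the silyl group keeps its three hydrogens.

That leaves plain questions for anyone planning around this molecule. How many stages does the path have? Where does its top lie, and how high is it? Do the two bonds at silicon change together or one after the other? And how do the two ends compare in energy?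

Throughout, energies are given in electronic energy at B3LYP-D3(BJ)/def2-SVP in the gas phase, unless something else is named, and a barrier is counted from the minimum at the reactant end of the path. Also, charges are IAO charges and bond orders are Wiberg bond orders in the IAO basis.

The path has a single stage.

The atoms to watch along it are Si7, C4 and C5. We stop with those three in view: at 50% of the stretch of the path in which the bonds change the electronic energy at B3LYP-D3(BJ)/def2-SVP in the gas phase is 14.2 kcal/mol above the minimum at the reactant end of the path, with Si7-C4 at 2.21 Å (bond order 0.34), Si7-C5 at 2.12 Å (0.49).

Next, the top of the path. The transition state lies at 53% of the stretch of the path in which the bonds change. Judged by how far the bond changes have come, the transition state is central.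

How high is that top? The climb comes out as a 14.3 kcal/mol barrier in electronic energy above the minimum at the reactant end of the path at B3LYP-D3(BJ)/def2-SVP in the gas phase. Beside it stands a 12.6 kcal/mol barrier in electronic energy above the minimum at the reactant end of the path at ωB97M-V/def2-TZVP//B3LYP-D3(BJ)/def2-SVP in the gas phase.

Back to the two bonds at silicon, the new one to C4 and the old one to C5. Si7-C4 is half changed at 54% of the stretch of the path in which the bonds change, and Si7-C5 is half changed at 54% of that stretch.

Look once more at the same three atoms, now on the other side of the top. At 98% of the stretch of the path in which the bonds change the electronic energy at B3LYP-D3(BJ)/def2-SVP in the gas phase is 4.2 kcal/mol above the minimum at the reactant end of the path, with Si7-C4 at 1.95 Å (bond order 0.74), Si7-C5 at 2.59 Å (0.07). The step as a whole comes with a 2.5 kcal/mol reaction energy in electronic energy between the minima at the two ends of the path at B3LYP-D3(BJ)/def2-SVP in the gas phase.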